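`C[C:4]1=[CH:5][CH2:10][CH:8]=[C:2](C(=O)C(F)(F)F)[CH2:7]1`

The methyl group on C4 and the trifluoroacetyl group on C2 stand on either side of the methylene carbon C7 in the step `C[C:4]1=[CH:5][CH2:10][CH:8]=[C:2](C(=O)C(F)(F)F)[CH2:7]1>>C[c:4]1[cH:5][cH:10][cH:8][c:2](C(=O)C(F)(F)F)[cH:7]1.[H][H]`. The step drawn here, read from left to right, is a loss of dihydrogen from a cyclohexa-1,4-diene to an arene. The reactant `C[C:4]1=[CH:5][CH2:10][CH:8]=[C:2](C(=O)C(F)(F)F)[CH2:7]1` has a six-membered carbon ring with drawn double bonds C5-C4 and C2-C8. The second methylene carbon, C10, is bonded to C5 and to C8, and each of these two ring carbons bears one hydrogen. The carbonyl carbon of the trifluoroacetyl group is bonded directly to C2 and carries a trifluoromethyl group. Each methylene carbon holds two hydrogens, of which one is lost: H10 on C10 and H7 on C7. The product side consists of two molecules. In the arene `C[c:4]1[cH:5][cH:10][cH:8][c:2](C(=O)C(F)(F)F)[cH:7]1`, C4 and C2 keep a meta relation across C7, and C7 and C10 each bear one hydrogen. The second product, dihydrogen `[H][H]`, is made up of H10 and H7. H10-H7 is the new bond, while H10-C10 and C7-H7 are lost. In the arene ring, C10-C5, C10-C8, C4-C7 and C7-C2 gain double-bond character. The comparison is of electronic energies in the gas phase; both levels are run on one set of geometries, from B3LYP-D3(BJ)/def2-SVP; each reaction energy is taken between the separate, relaxed molecules of the two sides. For this step the calculation gives a reaction energy of 1.4 kcal/mol at B3LYP-D3(BJ)/def2-SVP and of 4.4 kcal/mol at ωB97M-V/def2-TZVP, a shift of +3.0 kcal/mol. Within the class, over 117 counted steps, the shift has its median at +2.7 kcal/mol; +2.3 kcal/mol to +3.5 kcal/mol holds eight of ten; this step, one of those counted, lies inside that span. For a further step of this class, its reaction energy at B3LYP-D3(BJ)/def2-SVP plus 2.7 kcal/mol stands for the one at ωB97M-V/def2-TZVP, allowing 0.8 kcal/mol, as far as that span reaches from the median; the margin tells how well the one level can stand in for the other in this class, not how accurate either is. This step by the rule: 1.4 kcal/mol plus 2.7 kcal/mol comes to 4.1 kcal/mol, against 4.4 kcal/mol at ωB97M-V/def2-TZVP; 0.3 kcal/mol apart, inside the margin.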